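I start with the drawing. `FC(F)(F)c1cccc([C:2](=[O:4])/[CH:7]=[C:1](/C(F)(F)F)[O:8][SiH3:9])c1>>FC(F)(F)c1cccc(/[C:2]([O:4][SiH3:9])=[CH:7]/[C:1](C(F)(F)F)=[O:8])c1` I take the left side of the arrow. C2 carries the aryl ring, and that ring holds a trifluoromethyl group at its meta position. C2 is double-bonded to O4. C1 carries the second trifluoromethyl group and is single-bonded to O8. O8 carries the silyl group, with Si9 as its silicon. Si9 keeps three hydrogens on both sides of the arrow. C7 holds one hydrogen and sits between C2 and C1, double-bonded to C1. The two oxygens are linked through C2, C7 and C1. Si9 is attached to O8 alone, and O4 has no silyl group here.

Now the right side. Si9 sits on O4. C2 is double-bonded to C7, and C1 is double-bonded to O8. The aryl ring stays on C2. The trifluoromethyl group stays on C1. Both sides hold the same atoms, so no atom enters or leaves. This is a rearrangement of one molecule.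

As drawn, from left to right, this step is a 1,5-shift of a silyl group between the two oxygens of a silyl enol ether of a 1,3-dicarbonyl compound.

I write down the bonds now. O4-Si9 forms. O8-Si9 breaks. C2-C7 rises to a double bond. C1-O8 rises to a double bond. O4-C2 drops to a single bond. C7-C1 drops to a single bond. That is my reading of the drawing, and I hold to it.

Now I need numbers, and I fix what they mean. Barriers are counted from the minimum at the reactant end of the path; unless something else is named they are given in electronic energy, in the gas phase, at B3LYP-D3(BJ)/def2-SVP. The charges are IAO charges and the bond orders are of Wiberg's kind, in the IAO basis.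

I follow the path from the reactant end. I watch Si9 and its distances to O4 and O8. At 24% of the stretch of the path in which the bonds change the electronic energy at B3LYP-D3(BJ)/def2-SVP in the gas phase is 2.1 kcal/mol above the minimum at the reactant end of the path, with O4-Si9 at 2.15 Å (bond order 0.25), O8-Si9 at 1.78 Å (0.62).

Where does the transition state lie? The transition state comes at 52% of the stretch of the path in which the bonds change. The two forming and breaking bonds have made 50% of their change in bond order at the transition state, on average: by that measure (under 40% early, over 60% late) it is central; where it lies on the way, in per cent of the stretch, is another measure.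

How high is it? The calculation gives a barrier of 6.5 kcal/mol in electronic energy above the minimum at the reactant end of the path at B3LYP-D3(BJ)/def2-SVP in the gas phase. Right beside it stands a barrier of 6.9 kcal/mol in electronic energy above the minimum at the reactant end of the path at ωB97M-V/def2-TZVP//B3LYP-D3(BJ)/def2-SVP in the gas phase. The path runs in one stage.

I go on along the path with O4-Si9 and O8-Si9 in view. At 99% of the stretch of the path in which the bonds change the electronic energy at B3LYP-D3(BJ)/def2-SVP in the gas phase is 1.0 kcal/mol above the minimum at the reactant end of the path, with O4-Si9 at 1.74 Å (bond order 0.67), O8-Si9 at 2.39 Å (0.15). The step as a whole comes out with a 0.8 kcal/mol reaction energy in electronic energy between the minima at the two ends of the path at B3LYP-D3(BJ)/def2-SVP in the gas phase.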